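Which groups sit on the reacting atoms of `COc1cccc(/[CH:6]=[CH:3]/[CH2:5][O:2][CH:4]=[CH2:1])c1>>COc1cccc([C@@H:6]([CH2:1][CH:4]=[O:2])[CH:3]=[CH2:5])c1`? C6 carries a benzene ring, and a methoxy group stands meta to C6 on that ring. C6 is joined by a double bond to C3, and C3 leads to the methylene carbon C5. C5 holds the ether oxygen O2, and O2 carries the vinyl unit of C4 and the terminal carbon C1. As drawn, from left to right, this step is a Claisen-type [3,3]-sigmatropic rearrangement of an allyl vinyl or allyl aryl ether, sulfide or amine.

What has to change on the way across? C1-C6 forms and O2-C5 breaks. C4-O2 rises to a double bond, which gives the aldehyde group, and C1-C4 drops to a single bond. C5-C3 rises to a double bond, and C3-C6 drops to a single bond. The reacting atoms form a ring of six atoms at the saddle point, in the boat form.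

What could be said from these structures alone? The forecaster thought the aryl group on C6 would help the forming bond a little. It expected eclipsing in the boat to push the barrier above that of a chair. For the overall energy, the forecaster reasoned that the conjugation of the aryl ring with C3-C6 would be lost. It expected that loss to eat into the energy released, but it judged that the new carbonyl group would still leave the step clearly downhill.

Now a sceptic wants the terms of the count. Unless something else is named, an energy here is an electronic energy at ωB97M-V/def2-TZVP on geometries from B3LYP-D3(BJ)/def2-SVP in the gas phase, and a barrier is counted from the reactant at its lowest located minimum. On those terms the saddle point stands at a barrier in electronic energy above the reactant at its lowest located minimum at ωB97M-V/def2-TZVP//B3LYP-D3(BJ)/def2-SVP in the gas phase that comes to 37.5 kcal/mol. The blind forecast of 35.0 kcal/mol for the barrier in electronic energy above the reactant at its lowest located minimum at ωB97M-V/def2-TZVP//B3LYP-D3(BJ)/def2-SVP in the gas phase lies 2.5 kcal/mol under the calculated value.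

Does the starting point matter? The minimum at the reactant end of the path is a starting point of its own. Counted from there, the calculation shows a barrier in electronic energy above the minimum at the reactant end of the path at ωB97M-V/def2-TZVP//B3LYP-D3(BJ)/def2-SVP in the gas phase that comes to 36.9 kcal/mol.

What happens if the geometries stay and the level of theory changes? The barrier in electronic energy above the reactant at its lowest located minimum in the gas phase, always with the saddle point and the minima on both sides as optimised at B3LYP-D3(BJ)/def2-SVP, comes to 31.1 kcal/mol at B3LYP-D3(BJ)/def2-SVP, 39.7 kcal/mol at M06-2X/6-31G(d), 37.0 kcal/mol at ωB97X-D/def2-TZVP and 37.5 kcal/mol at ωB97M-V/def2-TZVP. How large is each shift against the level that supplied the geometries? Going from B3LYP-D3(BJ)/def2-SVP to M06-2X/6-31G(d)//B3LYP-D3(BJ)/def2-SVP, in electronic energy in the gas phase, raises the barrier, counted from the reactant at its lowest located minimum, by 8.6 kcal/mol. In the same way, going from B3LYP-D3(BJ)/def2-SVP to ωB97X-D/def2-TZVP//B3LYP-D3(BJ)/def2-SVP, in electronic energy in the gas phase, raises the barrier, counted from the reactant at its lowest located minimum, by 5.9 kcal/mol.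

Where does the step lead? The path ends with a -13.6 kcal/mol reaction energy in electronic energy between the minima at the two ends of the path at ωB97M-V/def2-TZVP//B3LYP-D3(BJ)/def2-SVP in the gas phase. The geometry's own level has a -11.4 kcal/mol reaction energy in electronic energy between the minima at the two ends of the path at B3LYP-D3(BJ)/def2-SVP in the gas phase. The relaxed molecules show a -13.9 kcal/mol reaction energy in electronic energy between the separate, relaxed molecules of the two sides at ωB97M-V/def2-TZVP//B3LYP-D3(BJ)/def2-SVP in the gas phase. The blind forecast of -14.0 kcal/mol for the reaction energy in electronic energy between the separate, relaxed molecules of the two sides at ωB97M-V/def2-TZVP//B3LYP-D3(BJ)/def2-SVP in the gas phase lies 0.1 kcal/mol under the calculated value and counts as a hit.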